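A: Begin with what the forecaster could see: the two drawn structures, the list of bonds that change, the level and the medium. It saw no energy, no length and no bond order from the calculation.

B: And the structures themselves?

A: The reactant is `O=[C:5]1C[N:7]2C[CH:9]1C2`, a bicyclic amino ketone. C5 is the carbonyl carbon, C9 the bridgehead carbon that carries H9, and N7 the bridgehead nitrogen. The product is `O=[CH:5]C[N+:7]12C[C-:9]1C2`, drawn with a positive formal charge on N7 and a negative one on C9.

B: Name the bonds for me.

A: C5-C9 breaks and C9-H9 breaks. C5-H9 forms, which turns the ketone into an aldehyde. N7-C9 forms, which ties the nitrogen to the carbon that gave up its hydrogen.

B: How did the forecaster get from there to a barrier?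

A: The forecaster reasoned that nothing would spread out the negative charge on C9, since the aldehyde group ends up on a methylene away from it. It reasoned that separating charge in the gas phase should cost a great deal. The step was therefore expected to run strongly uphill, and the barrier was expected to be very large.

B: And the look of the transition state?

A: The forecaster argued that such an uphill step should have a transition state like the product. The carbon-carbon bond would then be largely broken and the hydrogen mostly moved across.

B: What about the two heavy-atom distances?

A: The forecaster thought that N7 and C9 would already sit close across the one-carbon bridges. The new bond should then have only a short way to travel. For C5-C9 it pictured a well stretched bond, with H9 expected to bridge the two carbons.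

B: Then take the geometry. Where is the nitrogen at the saddle point?

A: The optimised saddle point has N7-C9 measuring 2.10 Å at the transition state, against N7-C9 measuring 1.59 Å at the product end of the path. The blind forecast of 1.85 Å for N7-C9 at the transition state was 0.25 Å too short.

B: And the carbon-carbon bond?

A: It starts with C5-C9 measuring 1.52 Å at the reactant end of the path, and the saddle point shows C5-C9 measuring 2.61 Å at the transition state. On that distance, the forecast of 2.20 Å for C5-C9 was 0.41 Å too short.

B: Where is the hydrogen between its two carbons?

A: In the computed structure C9-H9 at the transition state, 1.62 Å, is longer than C5-H9, 1.22 Å.

B: Lengths are one thing. How far has each bond changed?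

A: A convention is needed for that: by bond order is meant the Wiberg bond order in the IAO basis, by charge the IAO charge, at B3LYP-D3(BJ)/def2-SVP. On that scale C5-C9 has covered 83% of the way to its product bond order at the transition state, and N7-C9 has covered 18% of the way to its product bond order.

B: The two bonds to hydrogen?

A: C5-H9 has covered 74% of the way to its product bond order, and C9-H9 has covered 74% of the way to its product bond order. Followed over the whole course, along the path C5-H9 and C9-H9 change together.

B: And the average over all four?

A: On average the four forming and breaking bonds stand at 63% of their change in bond order at the transition state. As to where that places the saddle point, the blind forecast that the transition state would be late holds: this is a late transition state.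

B: Does the nitrogen close in a separate event?

A: Along the path the bonds change in one stage, while along the path N7-C9 lags behind C5-C9.

B: Now the energies. How are they counted?

A: In what follows, barriers are counted from the minimum at the reactant end of the path; unless something else is named they are given in electronic energy, in the gas phase, at M06-2X/def2-TZVP//B3LYP-D3(BJ)/def2-SVP. Between the two ends the calculation finds a reaction energy in electronic energy between the minima at the two ends of the path at M06-2X/def2-TZVP//B3LYP-D3(BJ)/def2-SVP in the gas phase that comes to 65.5 kcal/mol.

B: How high is the climb, and do the functionals differ?

A: One of the other functionals returns an 84.0 kcal/mol barrier in electronic energy above the minimum at the reactant end of the path at B3LYP-D3(BJ)/def2-SVP in the gas phase. A second one yields an 89.7 kcal/mol barrier in electronic energy above the minimum at the reactant end of the path at ωB97M-V/def2-TZVP//B3LYP-D3(BJ)/def2-SVP in the gas phase. The reference value is a 90.2 kcal/mol barrier in electronic energy above the minimum at the reactant end of the path at M06-2X/def2-TZVP//B3LYP-D3(BJ)/def2-SVP in the gas phase. The blind forecast of 70.0 kcal/mol for the barrier in electronic energy above the minimum at the reactant end of the path at M06-2X/def2-TZVP//B3LYP-D3(BJ)/def2-SVP in the gas phase was 20.2 kcal/mol too low.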